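Which groups sit on the reacting atoms, and next to them? The reaction as drawn is `CC(=O)[N-:6]/[N+:8](C)=[N:9]/C.C/[CH:4]=[CH:7]/OC(F)(F)F>>CC(=O)[N:6]1[N:8](C)[N:9](C)[C@@H:7](OC(F)(F)F)[C@@H:4]1C`.

As drawn, from left to right, this step is a 1,3-dipolar cycloaddition of an azimine to an alkene.

What is the first molecule? It is an open chain of three nitrogens, N6, N8 and N9. N6 carries a formal negative charge and an acetyl group, bonded to it through the carbonyl carbon. N8, the middle atom, carries a formal positive charge and a methyl group. N9 is double-bonded to N8 and carries a methyl group of its own.

What is the second molecule? It is an alkene with a double bond between C4 and C7 and one hydrogen on each of these carbons. C4 bears a methyl group. C7 bears a trifluoromethoxy group, attached through its oxygen. The methyl and trifluoromethoxy groups are trans as drawn.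

Which bonds change? N9-C7 forms, and N6-C4 forms. N9-N8 drops to a single bond, and C7-C4 drops to a single bond. The formal charges on N6 and N8 are gone in the product.

What does the product look like? Its ring has five atoms, running N6, N8, N9, C7, C4 and back to N6. C4 and C7 are stereocentres in it.

What shape has the saddle point? It is the exo one, with the methyl group on C4 as the reference group.

The zero of every barrier is the separated molecules; the structures are the gas-phase ones throughout, and a solvent model is laid on them in single-point calculations; all barriers rest on electronic energies from B3LYP-D3(BJ)/def2-SVP. For this step a barrier of 4.7 kcal/mol in the gas phase stands beside one of 7.4 kcal/mol in a conductor-like polarizable continuum model of toluene, and the shift is +2.7 kcal/mol. Across the 203 steps counted in this class, the barrier shifts by a median of +2.3 kcal/mol, in eight of ten steps by +1.0 kcal/mol to +3.5 kcal/mol; this step is one of the counted; it lies within that span. Should a further step of the class come up, add 2.3 kcal/mol to the value in the gas phase, and the result estimates that step's barrier in the conductor-like model of toluene, plus or minus 1.3 kcal/mol, the farthest that the span runs from its median; the margin is on the shift alone, not on how true the continuum model is; the margin of this class is larger than half of its median shift (1.3 kcal/mol against 2.3 kcal/mol): in eight of ten counted steps the barrier shifts the same way, by +1.0 kcal/mol at one end and +3.5 kcal/mol at the other. With this step's own numbers the rule reads 4.7 kcal/mol plus 2.3 kcal/mol, or 7.0 kcal/mol, while the conductor-like model of toluene gives 7.4 kcal/mol, and that leaves 0.4 kcal/mol, inside the margin; the barrier in the gas phase, left as it is, lies 2.7 kcal/mol from the value computed in the conductor-like model of toluene. With the geometries unchanged, a better level, ωB97M-V/def2-TZVP, gives this step a gas-phase barrier of 12.1 kcal/mol.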